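`CC(=O)O[C@H:4]1[S:5][CH:1]=[C:7]1C`

An acetoxy group and a hydrogen sit on C4, a methyl group sits on the neighbouring C7, and a hydrogen sits on C1 in the reaction `CC(=O)O[C@H:4]1[S:5][CH:1]=[C:7]1C>>CC(=O)O/[CH:4]=[C:7](\C)[CH:1]=[S:5]`. The step drawn here, read from left to right, is a four-electron ring opening of a 2H-thiete. The reactant is a four-membered ring of C4, S5, C1 and C7, with S5 between C4 and C1 and a carbon-carbon double bond between C1 and C7; C4 is its one stereocentre. The product is an open chain, an enol acetate at C4 and a thioaldehyde at C1, joined through C7. S5-C4 breaks. C1-C7 drops to a single bond, while C7-C4 and S5-C1 each rise to a double bond. As drawn, the acetoxy and methyl groups stand cis across C7-C4 in the product, and C4 is no longer a stereocentre.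

The zero of every barrier is the reactant at its lowest located minimum; every barrier here is an electronic energy at B3LYP-D3(BJ)/def2-SVP; the geometries are those optimised in the gas phase, and a solvent model enters by single-point energies on them. The barrier of this step is 15.5 kcal/mol in the gas phase, 15.1 kcal/mol in a conductor-like polarizable continuum model of toluene; the shift with the change of medium is -0.4 kcal/mol. In the class as counted, 106 steps, the median of the shifts is -0.6 kcal/mol, and -1.1 kcal/mol to -0.1 kcal/mol is the span of eight in ten; this step is one of the counted; it lies within that span. When a further step of the class is taken up, to get the barrier in the conductor-like model of toluene, take 0.6 kcal/mol off the one in the gas phase; the margin that goes with the estimate is 0.5 kcal/mol, the farthest that the span runs from its median; the margin is as wide as the shift scatters in the class and says nothing of a model's accuracy; at 0.5 kcal/mol the margin is over half of the median's 0.6 kcal/mol: the rule says which way the barrier shifts rather than how far. Carried out on this step, the rule gives 15.5 kcal/mol less 0.6 kcal/mol, that is 14.9 kcal/mol, beside 15.1 kcal/mol computed in the conductor-like model of toluene, a distance of 0.2 kcal/mol, inside the margin; with nothing taken off the gap would be 0.4 kcal/mol.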